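I start with the groups next to the metal, in this step between a thienopyridine ketone and an iridium hydride complex: `C[C:3](c1ccc2c(N)c(C(=O)Nc3ccccc3)sc2n1)=[O:2].[IrH+:6]<-1<-2<-3<-45(<-[NH2:5]CC[N:7]5S(=O)(C)=O)<-[c]5([c]1(C)[c-]4(C)[c]2([c]35C)C)C>>C[C@@H:3](c1ccc2c(N)c(C(=O)Nc3ccccc3)sc2n1)[OH:2].[Ir+:6]<-1<-2<-3<-45([N:7](S(C)(=O)=O)CC[NH:5]5)<-[c]5(C)[c]1([c]2([c]3([c-]54C)C)C)C`. In the starting complex Ir6 bears pentamethylcyclopentadienyl and a mesylated ethylenediamine. The source of the coordinates and energies is a neural network potential named OrbMol v2. Arrows mark atoms through which ligands lend electrons to the metal, and arrows from neighbouring carbons stand for one side-on hold. The whole is neutral, as the charges drawn on the metal and on its ring cancel. I read the metal first. H6 sits on Ir6. N5 carries H5 and a second hydrogen. N7 carries the methanesulfonyl group. An ethylene bridge joins N5 and N7, and together with Ir6 they form a chelate ring. Then I read the partner. C3 holds O2, a methyl group and a pyridine ring. That pyridine ring is fused to a thiophene ring, and the thiophene ring carries an amino group and a phenyl amide. I leave those groups aside, as the labels stay away from them. The step is the reduction of a carbonyl group by an iridium hydride and the amine bound beside it. By the drawing, C3-H6 and O2-H5 form while Ir6-H6 and N5-H5 break. In the end drawing C3 is a stereocentre, with O2, the former H6, the methyl group and the pyridine ring on it. The second hydrogen stays on N5. The two drawn molecules make up one complex at the start and at the end.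

Now I ask what the drawing leaves open. Which way round do the partners meet? The aromatic ring on C3 faces the ring ligand of Ir6, and the opposite arrangement was not computed. How far has each hydrogen travelled at the saddle point? The hydride still bridges metal and carbon at the transition state, nearer to carbon, while the proton is on the move. How do the breaking bonds stretch? In the first minimum Ir6-H6 is 1.60 Å, at the transition state 1.89 Å. N5-H5 moves from 1.02 Å in the first minimum to 1.16 Å in the transition structure. How do the new bonds settle? C3-H6 moves from 1.23 Å at the saddle to 1.10 Å in the second minimum. In the second minimum O2-H5 comes to 0.98 Å. How straight are the paths of the hydrogens? The angle Ir6-H6-C3 is 152° in the transition structure, and the angle N5-H5-O2 measures 167° in the transition structure. What happens to the carbonyl group? In the first minimum O2-C3 is 1.22 Å, at the saddle point 1.33 Å, in the second minimum 1.42 Å. What does the chelate do? Ir6-N5 passes from 2.15 Å through 2.09 Å in the transition structure to 1.98 Å. Ir6-N7 moves from 2.13 Å in the first minimum to 2.09 Å in the transition structure and to 2.02 Å in the second minimum.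

I turn to the energies. OrbMol v2 imitates ωB97M-V/def2-TZVPD; a small network trained at that level on similar steps corrected the electronic energies. The saddle-point length of O2-H5 is left out, as the method fixes it less well. What does the step cost? Barriers are counted from the first minimum, in gas-phase electronic energy. The step asks for a climb of 18.2 kcal/mol to the saddle point. The barrier is counted from one conformer and arrangement of the partners, and a lower one may exist. Where does it end? The second minimum sits 1.0 kcal/mol above the first. Zero-point energy is left out of the electronic energies.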